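`CC(C)O/[CH:5]=[CH:7]\[CH2:3][O:2][C:1]#[N:9]>>CC(C)O[C@@H:5]([CH:7]=[CH2:3])[N:9]=[C:1]=[O:2]`

`FC(F)(F)c1cccc(/[CH:5]=[CH:7]\[CH2:3][O:2][C:1]#[N:9])c1>>FC(F)(F)c1cccc([C@@H:5]([N:9]=[C:1]=[O:2])[CH:7]=[CH2:3])c1`

As drawn, from left to right, either reaction is a [3,3]-sigmatropic rearrangement of an allylic cyanate or thiocyanate to an isocyanate or isothiocyanate.

The single change between the two structures sits on C5: the isopropoxy member bears an isopropoxy group there, bonded through its oxygen, and the 3-(trifluoromethyl)phenyl member bears a 3-(trifluoromethyl)phenyl group, bonded through a ring carbon, with the trifluoromethyl group meta to that carbon. The remaining reacting atoms are common to both reactants. C5 is doubly bonded to C7, C7 is joined to the methylene carbon C3, and C3 carries O2, the oxygen of a cyanate group in which C1 is triply bonded to N9. Each reactant is thus an allylic cyanate. In both reactions, N9-C5 forms and O2-C3 breaks, and the reacting atoms form a ring of six atoms at the transition state. In the same step, C7-C5 drops to a single bond, C3-C7 rises to a double bond and C1-O2 rises to a double bond, while N9-C1 is triple in the reactant and double in the product. The changed group therefore stands directly on an atom that gains a bond. Each product is an isocyanate, with N9 doubly bonded to C1 and C1 doubly bonded to O2. Its C5 is a stereocentre carrying hydrogen, N9, the changed group and a vinyl group that ends in the methylene carbon C3.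

Both media are asked on one set of geometries, optimised in the gas phase; the two barriers have one kind of zero: the reactant at its lowest located minimum; the barriers are told in electronic energy, all of them at B3LYP-D3(BJ)/def2-SVP; at 1.0 kcal/mol or less a gap counts as too close to call. The isopropoxy member comes to a barrier of 9.3 kcal/mol in the gas phase, the 3-(trifluoromethyl)phenyl member to one of 14.4 kcal/mol; between the two lies a gap of 5.1 kcal/mol, the isopropoxy member being the lower. For the isopropoxy member the barrier in a conductor-like polarizable continuum model of toluene is 7.5 kcal/mol, for the 3-(trifluoromethyl)phenyl member it is 14.2 kcal/mol; the gap is 6.7 kcal/mol, and the lower barrier is the isopropoxy member's. Between the gas phase and the conductor-like model of toluene the two barriers move by -1.8 kcal/mol (the isopropoxy member) and -0.2 kcal/mol (the 3-(trifluoromethyl)phenyl member); taken as the 3-(trifluoromethyl)phenyl member's barrier less the isopropoxy member's, the gap is +5.1 kcal/mol in the gas phase and +6.7 kcal/mol in the conductor-like model of toluene, a move of 1.6 kcal/mol. Over 206 counted pairs, made of 148 reactions of this class, barriers move by 0.6 kcal/mol in the median, gaps by 0.4 kcal/mol, each taken without its sign; in eight of ten pairs the gap moves by 1.1 kcal/mol at most; the order that is called in the gas phase, in 141 pairs, stands in the conductor-like model of toluene in 137, is turned round in none and is too close to call in 4; the count holds this pair too. Where a further pair of the class comes in, carry the gap over from the gas phase to the conductor-like model of toluene unchanged and allow 1.1 kcal/mol, which covers eight cases of ten; the barriers themselves move somewhat further: 0.6 kcal/mol in the median against 0.4 kcal/mol, less than twice as far; these numbers are on the change of medium alone, not on how true the continuum model is. Here the gap moves by 1.6 kcal/mol and so lies beyond the 1.1 kcal/mol that eight of ten keep; and the order stands: the lower barrier is the isopropoxy member's in the gas phase and in the conductor-like model of toluene.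

How often such an estimate holds was counted on some computed cases of the class; for further cases it may hold less often.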